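`CC(C)[C:8]#[N+:2][O-:5].CO[C:4]#[CH:6]>>CO[c:4]1[c:8](C(C)C)[n:2][o:5][cH:6]1`

`Clc1ccccc1[C:8]#[N+:2][O-:5].CO[C:4]#[CH:6]>>CO[c:4]1[c:8](-c2ccccc2Cl)[n:2][o:5][cH:6]1`

The two reactions shown share their class: either one, taken from left to right as drawn, is a 1,3-dipolar cycloaddition of a nitrile oxide to an alkyne.

Both reactions have the same partner on the left-hand side: the alkyne with a methoxy group on C4 and a hydrogen on C6. In the isopropyl member the other molecule on the left-hand side is the nitrile oxide carrying an isopropyl group; in the 2-chlorophenyl member it is the nitrile oxide carrying a 2-chlorophenyl group. Each nitrile oxide has the chain C8, N2, O5, with a triple bond between C8 and N2, a positive formal charge on N2 and a negative one on O5. The right-hand side of each member is one molecule, a five-membered ring of C8, N2, O5, C6 and C4. Two bonds are new there: C8-C4 forms, and O5-C6 forms. No pair of bonded atoms is parted: C8 and N2 are joined by a triple bond on the left-hand side and by a ring bond on the right-hand side, and C4 and C6 likewise. The formal charges on N2 and O5 are absent from the right-hand side. The one group changed is the substituent on C8, an atom whose bonds change, and it sits directly on that atom on both sides. On the right-hand side C8 is the ring atom between N2 and C4. The chlorine of the 2-chlorophenyl member stands on the benzene ring carbon next to the one bonded to C8.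

The structures of reactants and products were optimised once, in the gas phase, and both media use them; the reaction energies compared are electronic ones, from the single level B3LYP-D3(BJ)/def2-SVP; which member has the lower, that is the more negative, reaction energy is said only for differences above 1.0 kcal/mol; for both members the reaction energy is taken between the separate, relaxed molecules of the two sides, right-hand side less left-hand side.

The reaction energies in the gas phase are -85.3 kcal/mol (the isopropyl member) and -81.9 kcal/mol (the 2-chlorophenyl member): the isopropyl member is lower in reaction energy by 3.4 kcal/mol.

The isopropyl member has a reaction energy of -83.8 kcal/mol in a conductor-like polarizable continuum model of toluene, the 2-chlorophenyl member one of -81.1 kcal/mol: the isopropyl member is lower in reaction energy by 2.7 kcal/mol.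

The difference, the 2-chlorophenyl member's reaction energy less the isopropyl member's, is what a formal exchange would cost or give: the 2-chlorophenyl member's reaction forwards together with the isopropyl member's backwards.

Between the gas phase and the conductor-like model of toluene the shifts in reaction energy are +1.5 kcal/mol for the isopropyl member, +0.8 kcal/mol for the 2-chlorophenyl member; the difference was +3.4 kcal/mol and becomes +2.7 kcal/mol: a change of 0.7 kcal/mol.

For this class the count runs over 101 pairs, which draw on 82 reactions: the median shift of a reaction energy is 1.2 kcal/mol in size, the median change of a difference 0.2 kcal/mol; eight in ten differences change by 0.5 kcal/mol or less; a lower member is named in the gas phase in 61 pairs; in the conductor-like model of toluene that member stays lower in 58, gives way in none, and the call is too close in 3; this pair was itself counted.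

Given a further pair from this class, the difference in the conductor-like model of toluene can be put equal to the one in the gas phase, a rule that is off by 0.5 kcal/mol or less eight times out of ten; the ranking is kept in 58 of 61 ranked pairs; for a single reaction energy the median shift is 1.2 kcal/mol, two times the difference's 0.2 kcal/mol or more; whether the continuum model is right in itself, these counts do not say.

This pair: a change of 0.7 kcal/mol in the difference, outside the 0.5 kcal/mol that covers eight pairs in ten; the isopropyl member stays the lower member, in the gas phase and in the conductor-like model of toluene.

How often such an estimate holds was counted on some computed cases of the class; for further cases it may hold less often.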